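The bonds to account for in `CC[N+:6](=[CH2:7])[O-:9].C[C:8](C)=[CH:2]OC(F)(F)F>>CC[N:6]1[CH2:7][C:8](C)(C)[C@H:2](OC(F)(F)F)[O:9]1` are C7-C8 and O9-C2, both new, and both must be made between two separate molecules. As drawn, from left to right, this step is a 1,3-dipolar cycloaddition of a nitrone to an alkene. Partner A is `[CH2:7]=[N+:6]([O-:9])CC`, which bears N6, C7 and O9, and partner B is `C[C:8](C)=[CH:2]OC(F)(F)F`, which bears C2 and C8. Two drawn double bonds are spent on the way: C7-N6 drops to a single bond, and C8-C2 drops to a single bond.

What sits on the reacting atoms? C7 is a methylene end and N6 carries an ethyl group; C8 carries two methyl groups, and C2 carries a hydrogen and the trifluoromethoxy group. The new ring holds N6, C7, C8, C2 and O9.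

A careful reader needs several things settled here. Do the new bonds form in one passage, or does an intermediate stand between the two sides? The path has a single stage, and its saddle point has a single imaginary frequency of 432i cm-1.

How far apart are the reacting atoms at that point? The optimised structure has lengths of 2.16 Å for C7-C8 and 2.11 Å for O9-C2 at the transition state. Against these stand C7-C8 measuring 1.54 Å at the product end of the path and O9-C2 measuring 1.37 Å.

How much bonding do those distances carry? Bond orders are Wiberg bond orders in the IAO basis and charges are IAO charges, at B3LYP-D3(BJ)/def2-SVP. Are the two new bonds equal by that measure? The bond order of O9-C2 at the transition state, 0.34, is smaller than that of C7-C8, 0.40. As shares of the whole change, C7-C8 stands at 41% of its change in bond order at the transition state, and O9-C2 stands at 33% of its change in bond order. On average the two forming bonds stand at 37% of their change in bond order, with a synchronicity of 0.89 at the transition state. And the older bonds of the two partners? The saddle point has C7-N6 with a bond order of 1.37 at the transition state, C8-C2 with a bond order of 1.43 and N6-O9 with a bond order of 1.20. Where does this point lie between the two ends of the path? The saddle point is early.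

Does either partner pass charge to the other by then? The partners carry a net charge of -0.01 e on partner A at the transition state and a net charge of 0.01 e on partner B at the transition state. The frontier orbitals offer two pairings, with a gap of 6.3 eV from the HOMO of partner A to the LUMO of partner B at B3LYP-D3(BJ)/def2-SVP and a gap of 6.1 eV from the HOMO of partner B to the LUMO of partner A at B3LYP-D3(BJ)/def2-SVP.

What does it cost to reach the saddle point, and how firm is that figure? What follows is electronic energy at PBE0-D3(BJ)/def2-SVP on geometries from B3LYP-D3(BJ)/def2-SVP in the gas phase, with each barrier counted from the separated molecules, wherever nothing else is named. In the calculation, level after level on the same structures (the saddle point and the minima on both sides, from B3LYP-D3(BJ)/def2-SVP), the barrier in electronic energy above the separated molecules in the gas phase reads 9.1 kcal/mol at B3LYP-D3(BJ)/def2-SVP, 13.8 kcal/mol at M06-2X/6-311+G(d,p), 15.7 kcal/mol at ωB97M-V/def2-TZVP, 18.4 kcal/mol at ωB97X-D/def2-TZVP and 8.4 kcal/mol at PBE0-D3(BJ)/def2-SVP.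

What does bending each partner into shape cost? The electronic distortion energy of partner A at B3LYP-D3(BJ)/def2-SVP in the gas phase, 15.2 kcal/mol, and that of partner B, 14.4 kcal/mol, are about the same. Set against this stands an electronic interaction energy of -20.4 kcal/mol between the two distorted partners at the transition state at B3LYP-D3(BJ)/def2-SVP in the gas phase.

Where does the step end? The path closes with a reaction energy of -43.1 kcal/mol in electronic energy between the separate, relaxed molecules of the two sides at PBE0-D3(BJ)/def2-SVP//B3LYP-D3(BJ)/def2-SVP in the gas phase.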